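`c1ccc([CH:3]=[N+:7]=[N-:6])cc1.C[C:9]#[C:2]CO>>C[C:9]1=[C:2](CO)[C@H:3](c2ccccc2)[N:7]=[N:6]1`

`c1ccc([CH:3]=[N+:7]=[N-:6])cc1.CS[C:2]#[C:9]C>>CS[C:2]1=[C:9](C)[N:6]=[N:7][C@@H:3]1c1ccccc1`

Read from left to right, both reactions drawn here are of one class: each is a 1,3-dipolar cycloaddition of a diazo compound to an alkyne.

In the hydroxymethyl member and the methylthio member alike, the diazo compound is phenyldiazomethane: C3 carries a phenyl ring and one hydrogen and is doubly bonded to N7, the central nitrogen with a formal positive charge, and N7 is bonded to the terminal N6, which has a formal negative charge. The alkyne in each member has its triple bond between C2 and C9, and C9 carries a methyl group. Two bonds form in both reactions, C3-C2 and N6-C9, and no bond breaks outright. In the same step C3-N7 drops to a single bond and C2-C9 drops to a double bond. The one change lies on C2, an atom of a new bond: the hydroxymethyl member has a hydroxymethyl group there, joined through its carbon, and the methylthio member has a methylthio group, joined through its sulfur. Each product is a five-membered ring of C3, N7, N6, C9 and C2, with N6 and N7 doubly bonded and C2 and C9 doubly bonded; C3 keeps its phenyl ring and hydrogen and is drawn as a stereocentre.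

The barriers are given at B3LYP-D3(BJ)/def2-SVP, in the gas phase, all of them; at 1.0 kcal/mol or less a gap counts as too close to call; both kinds of energy rest on the geometries computed at B3LYP-D3(BJ)/def2-SVP, and the harmonic frequencies are computed there too; for either member a barrier is the height above the separated molecules; the free energies are for 298.15 K, each molecule taken as an ideal gas at 1 atm; at the saddle point the two molecules move as one: of two molecules' translation and rotation only one molecule's is left, and the free energy counts that loss where the electronic energy does not.

The hydroxymethyl member's barrier stands at 10.4 kcal/mol and the methylthio member's at 12.1 kcal/mol in electronic energy: the two lie 1.7 kcal/mol apart, and the hydroxymethyl member has the lower barrier.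

In free energy the barrier is 25.8 kcal/mol for the hydroxymethyl member and 25.8 kcal/mol for the methylthio member, alike to the tenth and so too close to call.

Between electronic energy and free energy the two barriers move by +15.4 kcal/mol (the hydroxymethyl member) and +13.7 kcal/mol (the methylthio member); taken as the methylthio member's barrier less the hydroxymethyl member's, the gap is +1.7 kcal/mol in electronic energy and 0.0 kcal/mol in free energy, a move of 1.7 kcal/mol.

Among 327 counted pairs that 313 reactions of the class form, by size, the median move is 12.8 kcal/mol for a barrier and 0.6 kcal/mol for a gap, and eight gaps of ten move by 1.1 kcal/mol or less; 226 of the pairs have a gap that is called in electronic energy: in free energy the order is kept in 196 of these, turned round in none and too close to call in 30; the count takes in this pair too.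

Turning to a further pair of the class, carry the gap over from electronic energy to free energy unchanged and allow 1.1 kcal/mol, which covers eight cases of ten; a barrier by itself moves by 12.8 kcal/mol in the median, at least twice as far as a gap (0.6 kcal/mol); these numbers are on the change of the kind of energy alone, not on how true the harmonic treatment is.

With 1.7 kcal/mol, the move of this pair's gap lies beyond the allowance of 1.1 kcal/mol; and the order that is called in electronic energy cannot be called in free energy.

How often such an estimate holds was counted on some computed cases of the class; for further cases it may hold less often.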